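The forecaster in this case could see the structures, the bonds that change, the level, the medium and the question asked; it could see no number of the calculation, and this discussion keeps those two stages apart. The reaction as drawn is `Clc1ccc([C:7]#[N+:9][S-:6])cc1.C[C:5]#[C:4]C=O>>C[c:5]1[c:7](-c2ccc(Cl)cc2)[n:9][s:6][c:4]1C=O`. As drawn, from left to right, this step is a 1,3-dipolar cycloaddition of a nitrile sulfide to an alkyne. Partner A is `[S-:6][N+:9]#[C:7]c1ccc(Cl)cc1`, which bears S6, C7 and N9, and partner B is `C[C:5]#[C:4]C=O`, which bears C4 and C5.

The drawn structures settle several points. In partner A, C7 carries a benzene ring with a chlorine at the para position, and C7 is triply bonded to N9, which bears a formal positive charge. N9 is joined to S6, which bears a formal negative charge. In partner B, C5 and C4 share a triple bond, C5 carries a methyl group and C4 carries an aldehyde group. Two bonds form, C7-C5 and S6-C4, and these close a five-membered ring of C5, C7, N9, S6 and C4. The bond between N9 and S6 is present on both sides of the arrow.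

From these structures the forecaster reasoned that the aldehyde group would lower the empty orbital of the alkyne. It expected electrons to flow from the dipole into the alkyne. The forecaster judged that a small frontier gap should keep the barrier down, and it committed to a single figure for the barrier above the complex. The forecaster reasoned that the step should be strongly exothermic, since a high-energy dipole would give way to the isothiazole ring. It concluded that the transition state should be early, with both forming bonds still stretched relative to their final lengths. The forecaster assumed that C7-C5 would be the shorter bond in the product. It reasoned that S6-C4 would be long and soft in the product, and that this bond should stand at the wider separation at the saddle point.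

The calculation can now be taken in order, beginning with the energy. What follows is electronic energy at ωB97M-V/def2-TZVP on geometries from B3LYP-D3(BJ)/def2-SVP in the gas phase wherever nothing else is named, with each barrier counted from the complex of the two partners. The path runs in one stage. The height of the saddle point comes next. With the saddle point and the minima on both sides kept as optimised at B3LYP-D3(BJ)/def2-SVP, the barrier in electronic energy above the complex of the two partners in the gas phase comes to 17.0 kcal/mol at B3LYP-D3(BJ)/def2-SVP, 20.2 kcal/mol at M06-2X/6-31G(d), 15.8 kcal/mol at PBE0-D3(BJ)/def2-SVP, 19.9 kcal/mol at ωB97X-D/6-311+G(d,p) and 18.6 kcal/mol at ωB97M-V/def2-TZVP. The blind forecast of 11.0 kcal/mol for the barrier in electronic energy above the complex of the two partners at ωB97M-V/def2-TZVP//B3LYP-D3(BJ)/def2-SVP in the gas phase came out 7.6 kcal/mol too low. Beyond the saddle point, the step as a whole comes with a reaction energy in electronic energy between the minima at the two ends of the path at ωB97M-V/def2-TZVP//B3LYP-D3(BJ)/def2-SVP in the gas phase that comes to -77.5 kcal/mol.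

The geometry of the saddle point is the next matter, taken one new bond at a time. Against C7-C5 measuring 1.45 Å at the product end of the path, the optimised structure has C7-C5 measuring 2.23 Å at the transition state. The forecast of 2.25 Å for C7-C5 came out 0.02 Å too long, which counts as a hit. For the sulfur-carbon bond, the corresponding pair is S6-C4 measuring 1.73 Å at the product end of the path and S6-C4 measuring 2.74 Å at the transition state. The forecast of 2.60 Å for S6-C4 came out 0.14 Å too short, which counts as a hit.

Lengths leave open how the electrons are distributed at this point, and for that question charges are IAO charges and bond orders are Wiberg bond orders in the IAO basis, at B3LYP-D3(BJ)/def2-SVP. Between the two partners, partner A has given up 0.10 e of charge at the transition state, and partner B has taken up 0.10 e of charge at the transition state. At the sulfur end of partner A, the calculation has -0.10 e on S6 at the reactant end of the path and 0.08 e on S6 at the transition state. At the methyl-bearing carbon of partner B, the corresponding values are 0.03 e on C5 at the reactant end of the path and -0.04 e on C5 at the transition state.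

Bond orders then describe the same saddle point in terms of bonding. The two forming bonds show a C7-C5 bond order of 0.27 and an S6-C4 bond order of 0.20. Two of the remaining bonds of the reacting atoms stand at a C7-N9 bond order of 2.14 and a C5-C4 bond order of 2.46. Expressed as progress along the path, C7-C5 has covered 22% of the way to its product bond order, and S6-C4 has covered 17% of the way to its product bond order. On average the two forming bonds stand at 20% of their change in bond order, and the structure has a synchronicity of 0.88 at the transition state. The blind forecast that the transition state would be early holds: this is an early transition state.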